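Which bonds have to be made and broken in the step `C/[N:5]=[N+:6](\C)[N-:3]C(=O)C(F)(F)F.COC[C:2]#[CH:1]>>COC[C:2]1=[CH:1][N:5](C)[N:6](C)[N:3]1C(=O)C(F)(F)F`, and what barrier does it carry? The step drawn here, read from left to right, is a 1,3-dipolar cycloaddition of an azimine to an alkyne.

Two new bonds have to be made: N5-C1 and N3-C2. Nothing is broken outright: N5-N6 drops to a single bond, and C1-C2 drops from a triple bond to a double bond. N6-N3 is drawn as a single bond on both sides of the arrow.

The azimine is an open chain of three nitrogen atoms, N5, N6 and N3, with N6 in the middle. N5 carries a methyl group and is double-bonded to N6. N6 carries the second methyl group and a positive formal charge. N3 carries the negative formal charge and a trifluoroacetyl group, whose carbonyl carbon is bonded directly to N3 and also holds a trifluoromethyl group. The two formal charges stand on neighbouring atoms, and the molecule is neutral overall.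

In the alkyne, C1 and C2 are joined by the triple bond. C1 is the terminal carbon and carries one hydrogen. C2 carries a methoxymethyl group, whose methylene carbon links C2 to the ether oxygen and its methyl group.

The product is a ring of five atoms, C1, C2, N3, N6 and N5, with the formal charges gone and C1-C2 as its one double bond. C1 now bears N5 beside its hydrogen, and C2 bears N3 beside its methoxymethyl group.

Gas phase, electronic energies, barriers from the separated molecules; the geometries come from B3LYP-D3(BJ)/def2-SVP. This step's barrier reads 11.8 kcal/mol at M06-2X/def2-TZVP and 10.1 kcal/mol at ωB97M-V/def2-TZVP, a move by -1.7 kcal/mol. The class's own record, 279 steps computed alike: a median move of -0.9 kcal/mol, eight of ten from -1.7 kcal/mol to -0.3 kcal/mol: this step lies at the lower edge of that span. The barrier at M06-2X/def2-TZVP with the class's median added came within 0.8 kcal/mol of the barrier at ωB97M-V/def2-TZVP in eight of ten or more of these steps: allow for as much on a next step of the class. This step's own sum, 10.9 kcal/mol, misses its barrier at ωB97M-V/def2-TZVP by 0.8 kcal/mol: within the allowance; taken as it is, the barrier at M06-2X/def2-TZVP misses that at ωB97M-V/def2-TZVP by 1.7 kcal/mol; this step is itself among the 279 steps counted.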